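`Cl[C:2]#[N+:7][O-:4].N#CC[N:9]=[CH2:1]`

Start with what sits where: chlorine on C2, a cyanomethyl group on N9, two hydrogens on C1. Reaction as drawn: `Cl[C:2]#[N+:7][O-:4].N#CC[N:9]=[CH2:1]>>N#CC[N:9]1[C:2](Cl)=[N:7][O:4][CH2:1]1`. The step drawn here, read from left to right, is a 1,3-dipolar cycloaddition of a nitrile oxide to an imine. In the nitrile oxide, C2 is triple-bonded to N7, N7 bears the positive formal charge, and O4 on N7 bears the negative one. In the imine, N9 is double-bonded to C1, a methylene end, and the methylene carbon of the cyanomethyl group stands between N9 and the cyano group. Two bonds form: C2-N9 and O4-C1. N9-C1 drops to a single bond. C2-N7 is drawn double in the product. That product is a five-membered ring running N9, C2, N7, O4, C1, with no formal charge on any atom. No structure was relaxed in a solvent model: each such model acts on the gas-phase geometries as they are; all barriers rest on electronic energies from B3LYP-D3(BJ)/def2-SVP; every barrier is taken from the separated molecules. This step's barrier stands at 4.8 kcal/mol in the gas phase and at 6.0 kcal/mol in a conductor-like polarizable continuum model of acetonitrile, a shift of +1.2 kcal/mol with the change of medium. With 73 steps of this class counted, a median shift of +2.2 kcal/mol is found, and a span of +0.6 kcal/mol to +3.2 kcal/mol for eight of ten; this step is one of the counted; it lies within that span. Turning to a further step of this class, the barrier in the conductor-like model of acetonitrile is estimated as the one in the gas phase plus 2.2 kcal/mol, in most cases within 1.6 kcal/mol, the farthest that the span runs from its median; the margin is as wide as the shift scatters in the class and says nothing of a model's accuracy; with 1.6 kcal/mol of margin on 2.2 kcal/mol, eight cases of ten share the sign of the shift, while its size runs from +0.6 kcal/mol to +3.2 kcal/mol. On the present step 4.8 kcal/mol plus 2.2 kcal/mol comes out at 7.0 kcal/mol, beside 6.0 kcal/mol computed in the conductor-like model of acetonitrile, so that 1.0 kcal/mol lies between the two, inside the margin; without the 2.2 kcal/mol of the rule the gap is 1.2 kcal/mol.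

How often such an estimate holds was counted on some computed cases of the class; for further cases it may hold less often.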